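Let us start where the forecaster started, with nothing but the two drawings on the board. The forecaster thought at once of a four-membered ring closing between a cumulated double bond and a ring alkene. To name the pieces: partner A is `COC(=O)[C:1](C)=[C:7]=O`, which bears C1 and C7, and partner B is `[CH:2]1=[CH:3]CC1`, which bears C2 and C3. On the drawing, C1 carries a methyl group and the ester group, and C7 is the carbon that carries the doubly bonded oxygen. C2 and C3 are the two alkene carbons of a four-membered ring. Two new bonds are needed: C1-C2 forms and C7-C3 forms, so a second four-membered ring is fused onto the one that is already there, as in `COC(=O)[C@]1(C)C(=O)[C@H]2CC[C@H]21`.

The forecaster reasoned that the two new bonds would not be made evenly. It reasoned that the alkene would attack C7, so that C7-C3 should be close to a full bond at the saddle point. The bond from C1 to C2 was expected to be still long there, with ring closure expected only beyond the saddle point. The forecaster argued that one bond largely made and the other hardly started should put the overall progress near the middle of the path. On the energy, the forecaster thought that the ester group should make the ketene a better acceptor and should stabilise negative character growing at C1. It reasoned that the methyl group on C1 would cost little, since that carbon should still be distant from C2. With a penalty expected for organising two molecules, the forecaster concluded that the barrier should be neither small nor forbidding.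

Now we let the calculation speak, and we begin with geometry. How long is the bond at the ketene's middle carbon? The optimised saddle point, which has the ester carbonyl group s-cis to the reacting C1-C7 double bond, shows C7-C3 at 1.63 Å at the transition state. On that distance, the forecast of 1.85 Å for C7-C3 was 0.22 Å too long. For scale, we find C7-C3 at 1.52 Å at the product end of the path. What about the other corner of the ring? There the same structure has C1-C2 at 2.62 Å at the transition state. The forecast of 2.55 Å for C1-C2 was 0.07 Å too short, which counts as a hit.

Lengths are one way of asking how far a bond has come, and bond orders are another. A word on conventions before we use them: bond orders are Wiberg bond orders in the IAO basis and charges are IAO charges, at B3LYP-D3(BJ)/def2-SVP. For the two new bonds, the bond order of C7-C3 at the transition state, 0.75, is larger than that of C1-C2, 0.27. The two bonds that were double in the drawings can be asked about as well: the calculation finds a C1-C7 bond order of 1.25 at the transition state and a C3-C2 bond order of 1.16. Turned into progress, C7-C3 has covered 78% of the way to its product bond order, while C1-C2 has covered 28% of the way to its product bond order. We also have the mean: on average the two forming bonds stand at 53% of their change in bond order. As to where on the path this saddle point lies, the blind forecast that the transition state would be central holds: this is a central transition state.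

Which way does charge move between the two molecules? In the computed structure partner A has taken up 0.34 e of charge at the transition state. The frontier orbitals can be set next to this: the gap from the HOMO of partner B to the LUMO of partner A at B3LYP-D3(BJ)/def2-SVP, 5.4 eV, is smaller than the gap from the HOMO of partner A to the LUMO of partner B at B3LYP-D3(BJ)/def2-SVP, 7.2 eV.

Only now do we need energies, so let us fix the convention: energies are given in free energy (low modes after Grimme, 1 atm) at ωB97M-V/def2-TZVP//B3LYP-D3(BJ)/def2-SVP in the gas phase, unless something else is named, and a barrier is counted from the complex of the two partners. What does it cost to bend each molecule into shape? We see that the 44.9 kcal/mol of electronic energy to distort partner A, the 15.9 kcal/mol of electronic energy to distort partner B and the electronic interaction energy of -46.6 kcal/mol between them add up to the barrier of 14.2 kcal/mol in electronic energy above the separated molecules at B3LYP-D3(BJ)/def2-SVP in the gas phase. The ring-closed product end gives a -18.9 kcal/mol reaction energy in free energy (low modes after Grimme, 1 atm) between the minima at the two ends of the path at ωB97M-V/def2-TZVP//B3LYP-D3(BJ)/def2-SVP in the gas phase. That leaves the height of the climb itself. For this step we arrive at a 26.3 kcal/mol barrier in free energy (low modes after Grimme, 1 atm) above the complex of the two partners at ωB97M-V/def2-TZVP//B3LYP-D3(BJ)/def2-SVP in the gas phase. Against that number, the blind forecast of 25.0 kcal/mol for the barrier in free energy (low modes after Grimme, 1 atm) above the complex of the two partners at ωB97M-V/def2-TZVP//B3LYP-D3(BJ)/def2-SVP in the gas phase was 1.3 kcal/mol too low, which counts as a hit.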